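How high is the barrier for this step, and what does its transition state look like: `C[C:2]([CH3:4])=[C:7](C)[C:5](C1CCCC1)=[O:1]>>C[C:2](=[CH2:4])/[C:7](C)=[C:5](/C1CCCC1)[OH:1]`?

The forecaster pictured H4 leaving the methyl carbon C4 and travelling round a cyclic arrangement to the carbonyl oxygen O1. To follow that thought, let us read the drawing together, atom by atom. On the left, C2 carries a plain methyl group and the methyl carbon C4, which bears H4. C2 is double-bonded to C7. C7 carries a methyl group of its own and the carbonyl carbon C5, and C5 holds the cyclopentyl ring and O1. On the right, the former H4 sits on O1. H4-C4 breaks and H4-O1 forms. C4-C2 rises to a double bond. C7-C5 rises to a double bond as well. C2-C7 drops to a single bond, and C5-O1 drops to a single bond too.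

As drawn, from left to right, this step is a [1,5] sigmatropic shift of hydrogen from a methyl group, cis to the carbonyl group, to the oxygen of an enone or enal, giving a dienol.

Now back to the forecaster. The forecaster reasoned that the chain would have to bend to bring H4 near O1. It reasoned that H4 would pass through a nearly linear arrangement of carbon, hydrogen and oxygen. The forecaster mistakenly judged the carbon-hydrogen bond to be a strong, unactivated one, when it is in fact allylic and so activated. On the forecaster's view, both demands should go into the barrier. The forecaster reasoned that the dienol would be less stable than the ketone, since a carbonyl group should be worth more than an enol double bond plus a hydroxyl group. It argued that the product would also trade a tetrasubstituted alkene for a terminal methylene. The forecaster concluded that the transition state would be late. It expected H4-C4 to be considerably stretched and H4-O1 to be already fairly short. It expected H4 to stand somewhat nearer to oxygen than to carbon. The forecaster guessed one figure for the barrier and one length for each bond to H4.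

With those expectations laid out, we can turn to the calculation. Throughout, the level is ωB97M-V/def2-TZVP//B3LYP-D3(BJ)/def2-SVP in the gas phase, the energies are given in electronic energy and a barrier is counted from the minimum at the reactant end of the path, unless something else is named.

Take the climb itself, the thing you asked about. The calculation finds a 29.7 kcal/mol barrier above the minimum at the reactant end of the path, in electronic energy at ωB97M-V/def2-TZVP//B3LYP-D3(BJ)/def2-SVP in the gas phase. The blind forecast of 39.0 kcal/mol for the barrier in electronic energy above the minimum at the reactant end of the path at ωB97M-V/def2-TZVP//B3LYP-D3(BJ)/def2-SVP in the gas phase came out 9.3 kcal/mol too high. For the overall step there is a reaction energy that comes to 9.9 kcal/mol between the minima at the two ends of the path, in electronic energy at ωB97M-V/def2-TZVP//B3LYP-D3(BJ)/def2-SVP in the gas phase.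

Now look at the saddle point as a structure, following H4 from one partner to the other. The carbon side opens with H4-C4 at 1.10 Å at the reactant end of the path and goes on to H4-C4 at 1.39 Å at the transition state. The forecast of 1.38 Å for H4-C4 came out 0.01 Å too short, which counts as a hit. The oxygen side comes next, with H4-O1 at 0.97 Å at the product end of the path and H4-O1 at 1.23 Å at the transition state. The forecast of 1.24 Å for H4-O1 came out 0.01 Å too long, which counts as a hit. The motion across the saddle point belongs to a single imaginary frequency of 1737i cm-1. Of the stretching of the two forming and breaking bonds in the imaginary mode, H4-O1 makes up 54%.

For the rest of your question we need two further measures. Bond orders are Wiberg bond orders in the IAO basis and charges are IAO charges, at B3LYP-D3(BJ)/def2-SVP. Look at the migrating atom in the charges, where the calculation sets a charge of 0.15 e on H4 at the reactant end of the path beside a charge of 0.27 e on H4 at the transition state. Its old partner shows a charge of -0.39 e on C4 at the reactant end of the path and a charge of -0.47 e on C4 at the transition state. Its new partner shows a charge of -0.43 e on O1 at the reactant end of the path and a charge of -0.44 e on O1 at the transition state.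

Then come the bonds themselves. The two bonds to the migrating atom show a bond order of 0.43 for H4-O1 and a bond order of 0.43 for H4-C4. The heavy-atom framework adds a bond order of 1.36 for C4-C2 and a bond order of 1.36 for C7-C5. Beside them stand a bond order of 1.35 for C2-C7 and a bond order of 1.39 for C5-O1.

How far has each bond to the migrating atom gone? H4-O1 has covered 53% of the way to its product bond order. H4-C4 has covered 57% of the way to its product bond order. At the transition state, H4-C4 and H4-O1 are about equally far along. Along the path the bonds change in one stage. The two forming and breaking bonds have made 55% of their change in bond order on average at the transition state. The blind forecast that the transition state would be late does not hold: the saddle point is central.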